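Looking at `CC[CH2:1][N+:5]#[C-:2]>>CC[CH2:1][C:2]#[N:5]`, which bonds change, and how high is the barrier?

Let us take it slowly and start with the left side as drawn. C1 is a methylene carbon, and its other neighbour is an ethyl group, so C1 and that ethyl group make up a propyl group. C1 is bonded to N5, which carries a formal plus charge. N5 is joined to C2 by a triple bond. C2 carries a formal minus charge and has no further neighbour, so it is the terminal atom of an isocyano group.

Now the right side. The ethyl group and the methylene carbon C1 are still there, but C1 is bonded to C2. C2 is joined to N5 by a triple bond, and N5 is now the terminal atom of a cyano group. Neither atom carries a formal charge on this side. Count the atoms on both sides and you find the same ones, so this is a rearrangement within one molecule, and no second partner appears in the equation.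

Compare the two drawings and the change is easy to name. The propyl group leaves the nitrogen end of the isocyano group and ends up on the carbon end. C1-C2 forms and C1-N5 breaks. A triple bond between N5 and C2 stands on both sides, and the ethyl group stays as it is.

How high, then, is the saddle point between these two ends?

No structure was relaxed in a solvent: each number there rests on single points at the gas-phase geometries and is set against the gas phase; energies are electronic, at B3LYP-D3(BJ)/def2-SVP, the barrier counted from the minimum at the reactant end of the path; 0.5 kcal/mol or less counts as about the same.

For this shift of the propyl group, the calculation finds a barrier of 43.4 kcal/mol in the gas phase.

The conductor-like model raises the barrier by 0.3 kcal/mol in acetonitrile and raises it by 0.2 kcal/mol in toluene: both count as about the same as in the gas phase.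

SMD lowers the barrier by 0.3 kcal/mol in acetonitrile and lowers it by 0.2 kcal/mol in toluene: both count as about the same as in the gas phase.

The two continuum models part most for acetonitrile: SMD gives a barrier 0.6 kcal/mol lower than the conductor-like model.

The two ends of the path remain the structures we drew, the isocyanide and the nitrile.

Charges are IAO charges.

As drawn, the labelled atoms are C1, the methylene carbon of the propyl group, N5, the nitrogen, and C2, the carbon of the isocyano group; at these atoms C1-C2 forms and C1-N5 breaks.

The labelled atoms bear about as much charge, whatever its sign, at the transition state as at the reactant end of the path.

Take 100 steps computed alike whose labelled atoms bear about as much charge, signs aside, at the transition state: acetonitrile in the conductor-like model lowers the barrier in 51 of them, leaves it about the same in 33 and raises it in 16; this step is among the 33 with about the same barrier; in SMD acetonitrile leaves this step's barrier about the same.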